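Bonds to make and break, straight from the labels: `[BH3-:5][NH3+:8].Clc1ccc([C:1](C2CC2)=[O:6])cc1>>[BH2:5][NH2:8].Clc1ccc([C@@H:1](C2CC2)[OH:6])cc1`. The step drawn here, read from left to right, is a transfer of two hydrogens from an amine borane to a carbonyl group.

The amine borane `[BH3-:5][NH3+:8]` has B5 joined to N8, with three hydrogens on each atom, a formal minus on B5 and a formal plus on N8. H8 is one of the three hydrogens on N8, and H5 is one of the three on B5. The ketone `[O:6]=[C:1](c1ccc(Cl)cc1)C1CC1` has C1 double-bonded to O6. C1 also carries a cyclopropyl group, a three-membered ring, and a phenyl ring with chlorine para to C1. H8-N8 breaks and H8-O6 forms; B5-H5 breaks and H5-C1 forms. C1-O6 drops to a single bond. The alcohol `[OH:6][C@@H:1](c1ccc(Cl)cc1)C1CC1` is drawn as a single stereoisomer at C1, which bears four different groups. The boron-nitrogen product `[BH2:5][NH2:8]` has two hydrogens on B5 and two on N8, and neither atom carries a formal charge.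

Every structure stays as optimised in the gas phase; a solvent model changes the energy alone; a barrier is counted from the separated molecules; every barrier here is an electronic energy at B3LYP-D3(BJ)/def2-SVP. For this step a barrier of 3.4 kcal/mol in the gas phase stands beside one of 8.7 kcal/mol in a conductor-like polarizable continuum model of toluene: the change of medium shifts the barrier by +5.3 kcal/mol. Looking at all 62 counted steps of this class, eight of ten shifts lie from +4.6 kcal/mol to +5.9 kcal/mol, around a median of +5.3 kcal/mol; this step belongs to those counted and lies within that span. Should a further step of the class come up, add 5.3 kcal/mol to the value in the gas phase, and the result estimates that step's barrier in the conductor-like model of toluene; that estimate has a margin of 0.7 kcal/mol, the span's greatest distance from the median; the margin is on the shift alone, not on how true the continuum model is. Put to this step, the rule gives 3.4 kcal/mol plus 5.3 kcal/mol, or 8.7 kcal/mol: to the tenth the barrier computed in the conductor-like model of toluene; with nothing added the gap would be 5.3 kcal/mol.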